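`C/[N+:4]([O-:6])=[N:8]/C(F)(F)F.CC(=O)[C:5]#[CH:3]`

Five atoms make up the ring in which the bonds change at the saddle point: N8, N4 and O6 of `C/[N+:4]([O-:6])=[N:8]/C(F)(F)F`, with C3 and C5 of `[CH:3]#[C:5]C(C)=O`. What can be read from the drawings alone? Two bonds form, N8-C3 and O6-C5. N8-N4 drops to a single bond. C3-C5 is drawn triple in the reactant and double in the product. The product `CC(=O)[C:5]1=[CH:3][N:8](C(F)(F)F)[N:4](C)[O:6]1` holds a five-membered ring, with the trifluoromethyl group on N8, the methyl group on N4 and the acetyl group on C5.

What has to be known before any energy for this step is read? First, where the structures come from. The saddle point and the minima on both sides were optimised at B3LYP-D3(BJ)/def2-SVP, and every other level here is a single point on those geometries. Second, what the energies count. Energies are given in electronic energy at B3LYP-D3(BJ)/def2-SVP in the gas phase, unless something else is named, and a barrier is counted from the separated molecules.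

How much of the barrier belongs to the level at which it is taken? What does a new basis set do here, and what a new functional? Begin with the two levels whose functional carries the same name as that of the geometry's level. Going from B3LYP-D3(BJ)/def2-SVP to B3LYP/6-31G(d)//B3LYP-D3(BJ)/def2-SVP, in electronic energy in the gas phase, raises the barrier, counted from the separated molecules, by 5.8 kcal/mol (this shift includes the effect of dropping the dispersion correction). With only the basis set changed, going from B3LYP-D3(BJ)/def2-SVP to B3LYP-D3(BJ)/def2-TZVP//B3LYP-D3(BJ)/def2-SVP, in electronic energy in the gas phase, raises the barrier, counted from the separated molecules, by 5.5 kcal/mol. The next test changes the functional on the same basis set: going from B3LYP-D3(BJ)/def2-SVP to PBE0-D3(BJ)/def2-SVP//B3LYP-D3(BJ)/def2-SVP, in electronic energy in the gas phase, lowers the barrier, counted from the separated molecules, by 1.1 kcal/mol. In the last test, functional and basis set both change, and going from B3LYP-D3(BJ)/def2-SVP to ωB97M-V/def2-TZVP//B3LYP-D3(BJ)/def2-SVP, in electronic energy in the gas phase, raises the barrier, counted from the separated molecules, by 6.3 kcal/mol.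

Those are differences, and a sceptic also asks for the heights themselves. How high does the saddle point stand at each level? The barrier in electronic energy above the separated molecules in the gas phase, always with the saddle point and the minima on both sides as optimised at B3LYP-D3(BJ)/def2-SVP, comes to 14.7 kcal/mol at B3LYP-D3(BJ)/def2-SVP, 20.5 kcal/mol at B3LYP/6-31G(d), 20.2 kcal/mol at B3LYP-D3(BJ)/def2-TZVP, 13.6 kcal/mol at PBE0-D3(BJ)/def2-SVP and 21.0 kcal/mol at ωB97M-V/def2-TZVP.

What about the far end of the step, the energy between the two sides? That number also needs its level named each time. The calculation delivers a reaction energy in electronic energy between the separate, relaxed molecules of the two sides at B3LYP-D3(BJ)/def2-SVP in the gas phase that comes to -44.3 kcal/mol. Next comes a reaction energy in electronic energy between the separate, relaxed molecules of the two sides at B3LYP/6-31G(d)//B3LYP-D3(BJ)/def2-SVP in the gas phase that comes to -39.0 kcal/mol. Then comes a reaction energy in electronic energy between the separate, relaxed molecules of the two sides at B3LYP-D3(BJ)/def2-TZVP//B3LYP-D3(BJ)/def2-SVP in the gas phase that comes to -36.1 kcal/mol. A further single point brings a reaction energy in electronic energy between the separate, relaxed molecules of the two sides at PBE0-D3(BJ)/def2-SVP//B3LYP-D3(BJ)/def2-SVP in the gas phase that comes to -50.7 kcal/mol. The closing single point brings a reaction energy in electronic energy between the separate, relaxed molecules of the two sides at ωB97M-V/def2-TZVP//B3LYP-D3(BJ)/def2-SVP in the gas phase that comes to -43.6 kcal/mol.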